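The bonds to make and break in `[CH:4]#[CH:6].C[CH:9](O)[CH:5](C)C>>[CH2:6]=[CH2:4].C[C:9](O)=[C:5](C)C` are these: C6-H9 and C4-H5 form, C9-H9 and C5-H5 break. Two hydrogens change owners. H9 leaves C9, the carbon that carries the hydroxyl group and a methyl group, and ends up on C6. H5 leaves C5, the neighbouring carbon with its two methyl groups, and ends up on C4.

Let us look at the partners as drawn. One is ethyne, with C4 and C6 joined by a triple bond. The other is an alcohol, with C9 and C5 joined by a single bond. On the right of the arrow we write ethene and an enol. C6-C4 drops to a double bond, and C9-C5 rises to a double bond. The hydroxyl group now stands on that new double bond. Both hydrogens travel from one molecule to the other in the same step, and at the transition state the reacting atoms form a ring of six atoms: C6, H9, C9, C5, H5 and C4.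

What do we want to know about this ring? Where along the path does the transition state lie? How high is it? And do the four bonds to hydrogen change together, or one after the other?

We fix our terms now. For the numbers to come, energies are given in electronic energy at B3LYP-D3(BJ)/def2-SVP in the gas phase, unless something else is named, and a barrier is counted from the complex of the two partners. For the bonds, by bond order is meant the Wiberg bond order in the IAO basis, by charge the IAO charge.

We join the path at a point on the climb and read the two bonds that form and the two that break, all four in one line. 25% into the stretch of the path in which the bonds change, the electronic energy at B3LYP-D3(BJ)/def2-SVP in the gas phase stands at 27.6 kcal/mol above the complex of the two partners; C6-H9 is 1.74 Å long (bond order 0.09), C4-H5 is 1.84 Å long (0.07), C9-H9 is 1.09 Å long (0.85), C5-H5 is 1.09 Å long (0.86).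

Now we move our eyes up to the saddle point itself. Where does it lie? The transition state lies at 60% of the stretch of the path in which the bonds change, and judged by how far the bond changes have come, the transition state is central. For its height the calculation finds a barrier of 41.6 kcal/mol in electronic energy above the complex of the two partners at B3LYP-D3(BJ)/def2-SVP in the gas phase. Beside it we write a barrier of 50.7 kcal/mol in electronic energy above the complex of the two partners at ωB97M-V/def2-TZVP//B3LYP-D3(BJ)/def2-SVP in the gas phase.

That leaves the question of the four bonds. Do they change together, or one after the other? Along the path the bonds change in one stage. We put a mark on the path for each bond. For the bonds of H9, C6-H9 is half changed at 60% of the stretch of the path in which the bonds change, and C9-H9 is half changed at 60% of that stretch. For the bonds of H5, C4-H5 is half changed at 66% of that stretch, and C5-H5 is half changed at 65% of that stretch. How do the two bonds of H5 stand against each other at the saddle point? C5-H5 and C4-H5 are about equally far along at the transition state.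

We walk on past the saddle point, toward the side of ethene and the enol, and read the same four bonds once more. 98% into the stretch of the path in which the bonds change, the electronic energy at B3LYP-D3(BJ)/def2-SVP in the gas phase stands at 2.1 kcal/mol above the complex of the two partners; C6-H9 is 1.10 Å long (bond order 0.90), C4-H5 is 1.10 Å long (0.90), C9-H9 is 1.84 Å long (0.05), C5-H5 is 1.88 Å long (0.05). At 98% of that stretch the path is not yet at its end: the energy there lies 26.2 kcal/mol above the minimum at the product end of the path. The calculation gives a -24.1 kcal/mol reaction energy in electronic energy between the minima at the two ends of the path at B3LYP-D3(BJ)/def2-SVP in the gas phase.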